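Groups at the reacting atoms, as drawn in `C[BH-:1](C)[N+:5](c1ccco1)=[CH2:2]>>C[B:1](C)[N:5](c1ccco1)[CH3:2]`: B1 carries two methyl groups and H1 and is bonded to N5; N5 carries a furan ring, joined through the ring carbon next to oxygen, and has a double bond to C2, a methylene end. In the reactant the formal charges are minus on B1 and plus on N5.

As drawn, from left to right, this step is a hydride shift from boron to carbon in the Lewis adduct of a borane and an imine. The step starts from the Lewis adduct of the borane and the imine, and the B-N bond stays; the saddle point and the path are computed here for that adduct alone, in the gas phase.

H1 passes from B1 to C2: the B1-H1 bond breaks and the H1-C2 bond forms. In the same step C2-N5 drops to a single bond. C2 starts as a methylene carbon with two hydrogens and ends as a methyl carbon with three, the former H1 among them. B1 ends with three bonded partners and no formal charge, and N5 ends with three bonded partners, B1, C2 and the ring carbon, also with no formal charge. The product is a neutral aminoborane, with a methyl group and the furan ring on its nitrogen.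

A barrier is counted from the reactant at its lowest located minimum; the level is B3LYP-D3(BJ)/def2-SVP throughout, and the kind of energy is electronic; the structures are the gas-phase ones throughout, and a solvent model is laid on them in single-point calculations. This step's barrier stands at 23.5 kcal/mol in the gas phase and at 24.5 kcal/mol in a conductor-like polarizable continuum model of toluene; the shift with the change of medium is +1.0 kcal/mol. With 108 steps of this class counted, the median of the shifts is +1.4 kcal/mol, and +1.0 kcal/mol to +1.8 kcal/mol is the span of eight in ten; this step is one of the counted; it lies at the lower edge of that span. If a further step of this class is in question, the estimate of the barrier in the conductor-like model of toluene is the value in the gas phase plus 1.4 kcal/mol, the margin being 0.4 kcal/mol, the farthest that the span runs from its median; the margin tells how well the one medium's barrier can stand in for the other's, nothing on the continuum model's accuracy. Taking this step as the case, 23.5 kcal/mol plus 1.4 kcal/mol is 24.9 kcal/mol, while the conductor-like model of toluene gives 24.5 kcal/mol, and that leaves 0.4 kcal/mol, inside the margin; had nothing been added, 1.0 kcal/mol would lie between the two.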